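Which bonds change when this nitrone meets this alkyne, and how high is the barrier?

Let us take it slowly and start at the reactant end of the path, with the two molecules as they are drawn. One molecule is `c1ccc([N+:1](=[CH2:3])[O-:4])cc1`. Its nitrogen, N1, carries the phenyl ring and a formal positive charge. N1 is bonded to the oxygen O4, which carries a formal negative charge, and by a double bond to the methylene carbon C3. The other molecule is `COC(=O)OC[C:2]#[CH:5]`. Its triple bond joins C2 and C5. C5 is the terminal carbon with its one hydrogen, and C2 carries the methylene group that links the alkyne to the carbonate group. The atoms C3, N1 and O4 form a chain of three, with C3 and O4 at its ends, and the alkyne has two carbons, C2 and C5.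

Now write out the whole change: `c1ccc([N+:1](=[CH2:3])[O-:4])cc1.COC(=O)OC[C:2]#[CH:5]>>COC(=O)OC[C:2]1=[CH:5][O:4][N:1](c2ccccc2)[CH2:3]1`. As drawn, from left to right, this step is a 1,3-dipolar cycloaddition of a nitrone to an alkyne.

Compare the two sides atom by atom. On the right, C3 is bonded to C2 and O4 is bonded to C5, so two bonds form, C3-C2 and O4-C5, and a ring of five atoms closes: C2, C5, O4, N1 and C3. In that ring C3-N1 drops to a single bond, and C2-C5 is a double bond where the alkyne had a triple one. The phenyl ring stays on N1, and the carbonate side chain stays on C2.

Two conventions come next, and then we can walk the path. By bond order is meant the Wiberg bond order in the IAO basis, by charge the IAO charge. Also, unless something else is named, barriers are counted from the complex of the two partners and given in electronic energy, in the gas phase, at B3LYP-D3(BJ)/def2-SVP. The path has a single stage.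

Look at the gaps between C3 and C2 and between O4 and C5. 25% into the stretch of the path in which the bonds change, the electronic energy at B3LYP-D3(BJ)/def2-SVP in the gas phase stands at 10.0 kcal/mol above the complex of the two partners; C3-C2 is 2.43 Å long (bond order 0.16), O4-C5 is 2.25 Å long (0.18).

Where does the transition state lie? 40% of the stretch of the path in which the bonds change lies before the transition state.

How high does it stand? The calculation gives a barrier of 12.0 kcal/mol above the complex of the two partners, in electronic energy at B3LYP-D3(BJ)/def2-SVP in the gas phase. Beside it stands a barrier of 15.5 kcal/mol above the complex of the two partners, in electronic energy at ωB97M-V/def2-TZVP//B3LYP-D3(BJ)/def2-SVP in the gas phase.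

How far have the bond changes come at that transition state? Judged by how far the bond changes have come at the transition state, 30% on average (under 40% early, over 60% late), the transition state is early; the per cent of the stretch says where it lies on the way, which is another measure.

Now turn once more to C3-C2 and O4-C5. 50% into the stretch of the path in which the bonds change, the electronic energy at B3LYP-D3(BJ)/def2-SVP in the gas phase stands at 10.5 kcal/mol above the complex of the two partners; C3-C2 is 2.10 Å long (bond order 0.47), O4-C5 is 2.00 Å long (0.44).

The point at 50% of that stretch is not the path's end: its energy stands 56.7 kcal/mol above the minimum at the product end of the path. The step as a whole has a reaction energy of -46.2 kcal/mol between the minima at the two ends of the path, in electronic energy at B3LYP-D3(BJ)/def2-SVP in the gas phase.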